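`O=c1o[cH:4][cH:6][cH:9][cH:3]1.CO/[CH:7]=[CH:2]/[N+](=O)[O-]>>CO[C@@H:7]1[C@@H:4]2OC(=O)[C@@H:3]([CH:9]=[CH:6]2)[C@H:2]1[N+](=O)[O-]`

`O=c1o[cH:4][cH:6][cH:9][cH:3]1.CC/[CH:7]=[CH:2]/[N+](=O)[O-]>>CC[C@H:7]1[C@H:4]2OC(=O)[C@H:3]([CH:9]=[CH:6]2)[C@@H:2]1[N+](=O)[O-]`

Read from left to right, both reactions drawn here are of one class: each is a Diels-Alder reaction of a 2-pyrone with an alkene.

The single change between the two structures is the group on C7: the methoxy member carries a methoxy group there, joined through its oxygen, and the ethyl member an ethyl group, joined through its methylene carbon. The pyrone is the same molecule in both reactions: a six-membered ring of five carbons and one oxygen, with a carbonyl group on the carbon next to that ring oxygen. Its four remaining ring carbons run C4, C6, C9, C3, with C4 bound to the ring oxygen and C3 to the carbonyl carbon. The alkene partner has the double bond C2-C7, and C2 bears a nitro group. In both members, C3-C2 forms and C4-C7 forms; no bond breaks. C2-C7 drops to a single bond, C3-C9 and C6-C4 each drop to a single bond, and C9-C6 rises to a double bond. The changed group sits directly on a reacting atom, C7, which gains the new bond to C4, while the nitro group sits on C2, the other alkene carbon. Each product is a bridged bicyclic lactone: C3 and C4 are the bridgeheads, linked by the lactone bridge, by the C9-C6 double bond, and by C2-C7.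

Each structure is the one optimised in the gas phase, with the solvent model added by a single-point calculation; for either member a barrier is the height above the separated molecules; gaps of 1.0 kcal/mol or less are left uncalled; every barrier below is an electronic energy at B3LYP-D3(BJ)/def2-SVP.

The methoxy member's barrier stands at 19.2 kcal/mol and the ethyl member's at 14.1 kcal/mol in the gas phase: the ethyl member has the lower barrier, by 5.1 kcal/mol.

The methoxy member comes to a barrier of 21.0 kcal/mol in a conductor-like polarizable continuum model of toluene, the ethyl member to one of 14.8 kcal/mol; the gap is 6.2 kcal/mol, and the lower barrier is the ethyl member's.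

Set against the gas phase, the conductor-like model of toluene moves the methoxy member's barrier by +1.8 kcal/mol and the ethyl member's by +0.7 kcal/mol; the gap, the ethyl member's barrier less the methoxy member's, goes from -5.1 kcal/mol to -6.2 kcal/mol: a move of 1.1 kcal/mol.

Across 183 counted pairs of 132 reactions in this class, by size, the median move is 0.3 kcal/mol for a barrier and 0.3 kcal/mol for a gap, and eight gaps of ten move by 0.6 kcal/mol or less; among the 132 pairs with a called gap in the gas phase the order is the same in the conductor-like model of toluene for 124, the other way round for none and too close to call for 8; this pair is among those counted.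

Should a further pair of this class come up, take the gap in the gas phase as the estimate of the gap in the conductor-like model of toluene, usually to within 0.6 kcal/mol; the barriers themselves move no further in this class: 0.3 kcal/mol in the median against 0.3 kcal/mol; none of these numbers says how accurate the continuum model is.

This pair's gap moves by 1.1 kcal/mol, beyond the allowance of 0.6 kcal/mol; the order of the two holds, with the ethyl member the lower in the gas phase as in the conductor-like model of toluene.

How often such an estimate holds was counted on some computed cases of the class; for further cases it may hold less often.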